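In `Cl[C:7]#[N+:2][O-:1]` a chlorine atom sits on C7, C7 is triple-bonded to N2, and N2 carries O1; as drawn, N2 bears a formal positive charge and O1 a formal negative charge. In `C[Si](C)(C)/[CH:6]=[CH:5]\C` a trimethylsilyl group sits on C6 and a methyl group on C5. Each of these two carbons also bears one hydrogen, and the trimethylsilyl and methyl groups stand cis across the C6-C5 double bond. The reaction as drawn is `Cl[C:7]#[N+:2][O-:1].C[Si](C)(C)/[CH:6]=[CH:5]\C>>C[Si](C)(C)[C@@H:6]1[C:7](Cl)=[N:2][O:1][C@@H:5]1C`. The step drawn here, read from left to right, is a 1,3-dipolar cycloaddition of a nitrile oxide to an alkene.

The chlorine-bearing molecule supplies a chain of three atoms, C7, N2 and O1, whose two ends are C7 and O1. The alkene supplies the two carbons C6 and C5. The labels pair the ends: C7, the carbon with the chlorine, meets C6, the carbon with the silicon substituent, while O1 meets C5, the carbon with the methyl group. Two bonds form, C7-C6 and O1-C5. C7-N2 drops to a double bond, and C6-C5 drops to a single bond. The product `C[C@H:5]1[O:1][N:2]=[C:7](Cl)[C@H:6]1[Si](C)(C)C` is neutral, with no formal charge left on N2 or O1. Its new five-membered ring runs through O1, N2, C7, C6 and C5. In that ring C7 bears the chlorine, C6 the trimethylsilyl group and one hydrogen, and C5 the methyl group and one hydrogen, with a defined configuration drawn at both C5 and C6.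

Geometries from B3LYP-D3(BJ)/def2-SVP; on them electronic energies in the gas phase, barriers from the complex of the two partners. Counted from the separated molecules this step's barrier at B3LYP-D3(BJ)/def2-SVP is 1.0 kcal/mol: the two first bind to a complex 7.5 kcal/mol below them, and it is from that complex that the climb to the saddle point starts; so the barriers here count from it. Keep basis-set superposition in mind: with a double-zeta basis, partners that sit close use each other's basis functions, so the complex and the saddle point both come out a few kcal/mol too low relative to the separated molecules. This step's barrier reads 8.5 kcal/mol at B3LYP-D3(BJ)/def2-SVP and 11.5 kcal/mol at ωB97M-V/def2-TZVP, a move by +3.0 kcal/mol. Over 1,474 steps of the class, computed alike, that change has a median of +2.7 kcal/mol; its middle eight tenths run from +1.7 kcal/mol to +3.5 kcal/mol: this step lies inside that span. Add the class's median to a barrier at B3LYP-D3(BJ)/def2-SVP: in eight of ten or more of these steps the sum lay within 1.0 kcal/mol of the barrier at ωB97M-V/def2-TZVP; on a next step of the class allow for as much. On this step itself 8.5 kcal/mol with the median added gives 11.2 kcal/mol, 0.3 kcal/mol from the 11.5 kcal/mol at ωB97M-V/def2-TZVP: within that allowance; without the median added the miss is 3.0 kcal/mol; this step is itself among the 1,474 steps counted.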